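A: Let us read the reactant `C=[C:8]([NH2:7])[CH:4](N)[C:9](=O)O` as drawn. C8 is an alkene carbon that carries the amino nitrogen N7 and a terminal methylene group. Its neighbour C4 is a saturated carbon with a second amino group and the carboxyl carbon C9.

B: And the products?

A: They are `C=[C:8]=[CH:4]N` and `O=[C:9](O)[NH2:7]`. N7 now sits on C9, so C9-N7 forms. C4-C9 breaks and C8-N7 breaks. C4-C8, drawn single in the reactant, rises to a double bond.

B: So C8, N7, C9 and C4 close a ring of four atoms at the saddle point. What would one make of that from the structures alone?

A: The forecaster reasoned that a ring this small would hold poor angles at N7 and C9. It thought the amino nitrogen was conjugated with the alkene, so the forecaster expected the bond from C8 to N7 to be tougher than a plain single bond. Against that, the forecaster argued that the nitrogen lone pair could attack the carbonyl carbon directly, and it thought the amino group on C4 would help the growing cumulene. The forecaster concluded that the barrier should be costly.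

B: And the geometry?

A: The forecaster reasoned that the attack of N7 on C9 would push C4 off, so it expected the carbon-carbon bond to be strongly stretched. It thought the conjugated carbon-nitrogen bond would be stretched to a smaller extent. The forecaster guessed that the carbon-carbon bond should be the further along of the two.

B: Then the saddle point itself. How long are the three bonds?

A: The calculation gives lengths of 1.51 Å for C9-N7 and 2.05 Å for C4-C9 and 1.95 Å for C8-N7 at the transition state.

B: How do the two guessed lengths stand against that?

A: For the carbon-carbon bond, the forecast of 2.15 Å for C4-C9 came out 0.10 Å too long, which counts as a hit. For the carbon-nitrogen bond, the forecast of 1.85 Å for C8-N7 came out 0.10 Å too short, which counts as a hit.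

B: Lengths of unlike bonds are awkward to set side by side. What do bond orders say?

A: A definition is needed: by bond order is meant the Wiberg bond order in the IAO basis, by charge the IAO charge, at B3LYP-D3(BJ)/def2-SVP on the data set's geometries. The calculation gives a bond order of 0.85 for C9-N7 at the transition state, and the bond order of C4-C9 at the transition state, 0.36, is smaller than that of C8-N7, 0.43.

B: As shares of each bond's own change?

A: On the new bond: C9-N7 has made 71% of its change in bond order at the transition state. On the two breaking bonds: C4-C9 has made 62% of its change in bond order, and C8-N7 has made 60% of its change in bond order.

B: And which breaking bond is further along?

A: On that question, the blind forecast that C4-C9 would be further along than C8-N7 at the transition state stays open: the calculation does not settle it.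

B: What of C4-C8, and of the position of the saddle point overall?

A: The calculation gives a bond order of 1.32 for C4-C8 at the transition state. Across the ring, on average the three forming and breaking bonds stand at 64% of their change in bond order, and this is a late transition state.

B: Now the energies. By which convention?

A: The convention is this: unless something else is named, an energy here is an electronic energy at B3LYP-D3/TZVP in the gas phase, and a barrier is counted from the reactant as the data set optimised it on its own. The energies are the RGD1 data set's own, at B3LYP-D3/TZVP; the set assigned the saddle point to this reaction with a trained classifier and reports no path followed from it at a DFT level; bond orders and charges are ours, at B3LYP-D3(BJ)/def2-SVP on the data set's geometries.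

B: How high is the climb?

A: The calculation gives an 82.0 kcal/mol barrier in electronic energy at B3LYP-D3/TZVP in the gas phase (above the reactant as the data set optimised it on its own).

B: And the guess?

A: On the barrier, the blind forecast of 52.0 kcal/mol for the barrier in electronic energy at B3LYP-D3/TZVP in the gas phase (above the reactant as the data set optimised it on its own) came out 30.0 kcal/mol too low.

B: How do the two sides compare?

A: The calculation gives a reaction energy of 30.0 kcal/mol in electronic energy at B3LYP-D3/TZVP in the gas phase (between the molecules of the two sides, each as the data set optimised it on its own).

B: And the way back?

A: For the back reaction the calculation gives a reverse barrier of 52.1 kcal/mol in electronic energy at B3LYP-D3/TZVP in the gas phase (above the separate products, each as the data set optimised it on its own).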